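Which bonds change in `C[N+:7](C)([O-:6])[C:8]1(CC#N)CC[CH2:1]1>>C[N:7](C)[OH:6].N#CC[C:8]1=[CH:1]CC1`, and what barrier does this step have?

The bond H1-O6 has to be made, and the bonds H1-C1 and C8-N7 have to be broken. The step drawn here, read from left to right, is a Cope elimination.

Look at the reactant, `C[N+:7](C)([O-:6])[C:8]1(CC#N)CC[CH2:1]1`, a single molecule that holds all of these atoms. N7 carries a formal positive charge and bears two methyl groups, O6 and C8. O6 carries a formal negative charge and has N7 as its only bonded partner. C8 is a carbon of a four-membered ring, and besides N7 it bears a cyanomethyl group, which leaves it with no hydrogen. C1 is its neighbour in that ring, a methylene carbon, and H1 is one of its two hydrogens. Two molecules come out of the step. One is the hydroxylamine `C[N:7](C)[OH:6]`, in which O6 now bears the former H1 and neither O6 nor N7 carries a charge. The other is the cyclobutene `N#CC[C:8]1=[CH:1]CC1`: C1-C8 rises to a double bond, and C1 now bears a single hydrogen.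

Gas phase, electronic energies, barriers from the reactant at its lowest located minimum; the geometries come from B3LYP-D3(BJ)/def2-SVP. Between B3LYP/def2-SVP and B3LYP-D3(BJ)/def2-SVP this step's barrier moves by +1.4 kcal/mol: from 19.6 kcal/mol to 21.0 kcal/mol. Among the 81 steps of its class computed alike the median move is +0.7 kcal/mol; between -0.2 kcal/mol and +1.6 kcal/mol lie eight of ten: this step lies inside that span. A median move of +0.7 kcal/mol is less than the scatter around it: the allowance counts for more than the median; the barrier at B3LYP-D3(BJ)/def2-SVP of a next step computed alike is estimated by its barrier at B3LYP/def2-SVP with the class's median added, give or take 0.9 kcal/mol: for eight of ten or more of the counted steps the allowance was enough. With no median added, this step's two barriers, 19.6 kcal/mol and 21.0 kcal/mol, are 1.4 kcal/mol apart; the sum with the median is 20.3 kcal/mol, 0.7 kcal/mol the distance left: within the allowance. The 81 steps counted do not include this step. B3LYP-D3(BJ)/def2-SVP puts this step's barrier too low: on the same geometries ωB97M-V/def2-TZVP gives 30.8 kcal/mol.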